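`CC(=O)[C:5]#[N+:1][O-:3].C/[CH:2]=[CH:9]/C#N`

Five atoms make up the ring in which the bonds change at the saddle point: C5, N1 and O3 from `CC(=O)[C:5]#[N+:1][O-:3]`, and C2 and C9 from `C/[CH:2]=[CH:9]/C#N`. The three-atom partner carries an acetyl group on C5, a positive formal charge on N1 and a negative one on O3. The alkene partner has a methyl group on C2 and a cyano group on C9. The product, `CC(=O)[C:5]1=[N:1][O:3][C@@H:2](C)[C@@H:9]1C#N`, tells me what has to happen. C5-C9 forms and O3-C2 forms. C5-N1 drops to a double bond, and C9-C2 drops to a single bond. The methyl-bearing carbon ends up next to oxygen, and the cyano-bearing carbon next to the carbon with the acetyl group.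

As someone who reads such results and does not produce them, I have plain questions. How high is the climb to this saddle point? What does the ring closure give back? And how does the answer depend on the level that is named beside it?

A word on conventions comes before any energy: what follows is electronic energy at B3LYP-D3(BJ)/def2-SVP in the gas phase wherever nothing else is named, with each barrier counted from the separated molecules. The saddle point and the minima on both sides were optimised at B3LYP-D3(BJ)/def2-SVP, and every other level is a single point on those structures.

At the geometry's own level the step shows a barrier in electronic energy above the separated molecules at B3LYP-D3(BJ)/def2-SVP in the gas phase that comes to 8.3 kcal/mol. The ring closure comes with a -41.4 kcal/mol reaction energy in electronic energy between the separate, relaxed molecules of the two sides at B3LYP-D3(BJ)/def2-SVP in the gas phase.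

What is the share of the dispersion term in that barrier? Here, at B3LYP-D3(BJ)/def2-SVP, in electronic energy, the D3(BJ) dispersion term lowers the barrier, counted from the separated molecules, by 7.8 kcal/mol. Leaving that term out, the calculation finds a barrier in electronic energy above the separated molecules at B3LYP/def2-SVP//B3LYP-D3(BJ)/def2-SVP in the gas phase that comes to 16.1 kcal/mol, and beside it stands a -34.6 kcal/mol reaction energy in electronic energy between the separate, relaxed molecules of the two sides at B3LYP/def2-SVP//B3LYP-D3(BJ)/def2-SVP in the gas phase.

Next in line is the other basis set under the same plain functional, which yields a barrier in electronic energy above the separated molecules at B3LYP/6-31G(d)//B3LYP-D3(BJ)/def2-SVP in the gas phase that comes to 14.4 kcal/mol. As for the shift, set against B3LYP-D3(BJ)/def2-SVP, B3LYP/6-31G(d)//B3LYP-D3(BJ)/def2-SVP raises the barrier, counted from the separated molecules, by 6.1 kcal/mol, both in electronic energy in the gas phase. The matching value for the whole step is a -37.8 kcal/mol reaction energy in electronic energy between the separate, relaxed molecules of the two sides at B3LYP/6-31G(d)//B3LYP-D3(BJ)/def2-SVP in the gas phase.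

Now the second functional, beginning with the basis set of the geometry. This single point returns a barrier in electronic energy above the separated molecules at ωB97X-D/def2-SVP//B3LYP-D3(BJ)/def2-SVP in the gas phase that comes to 11.9 kcal/mol. In terms of the shift, set against B3LYP-D3(BJ)/def2-SVP, ωB97X-D/def2-SVP//B3LYP-D3(BJ)/def2-SVP raises the barrier, counted from the separated molecules, by 3.6 kcal/mol, both in electronic energy in the gas phase. For the ring closure it has a -48.0 kcal/mol reaction energy in electronic energy between the separate, relaxed molecules of the two sides at ωB97X-D/def2-SVP//B3LYP-D3(BJ)/def2-SVP in the gas phase.

The remaining level pairs that functional with another basis set, and for the product side it has a -45.7 kcal/mol reaction energy in electronic energy between the separate, relaxed molecules of the two sides at ωB97X-D/6-311+G(d,p)//B3LYP-D3(BJ)/def2-SVP in the gas phase. The climb comes out as a barrier in electronic energy above the separated molecules at ωB97X-D/6-311+G(d,p)//B3LYP-D3(BJ)/def2-SVP in the gas phase that comes to 13.0 kcal/mol. Against the geometry's own level, set against B3LYP-D3(BJ)/def2-SVP, ωB97X-D/6-311+G(d,p)//B3LYP-D3(BJ)/def2-SVP raises the barrier, counted from the separated molecules, by 4.7 kcal/mol, both in electronic energy in the gas phase.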